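What barrier does this step have in two kinds of calculation, and what should I allow for on a next step of its kind?

Let us read the drawing, `C[CH2:4][O:5][C:7](=O)[N:6](N)N>>C[CH2:4][N:6](N)N.O=[C:7]=[O:5]`, at the reacting atoms. C4 is a methylene carbon with a methyl group on it, N6 bears two amino groups, and C7 bears a carbonyl oxygen. The bonds that change in this step: a carbon-nitrogen bond forms, a carbon-nitrogen bond breaks, a carbon-oxygen bond breaks and a carbon-oxygen single bond becomes a double bond; the members of its class, steps that start from one molecule, drawn from two public data sets and recomputed here, share this pattern. Membership goes by the changing bonds and by which of them share an atom, not by what else the molecule bears; the largest member has 10 non-hydrogen atoms.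

Now put labels on those changes. The single reactant is a carbamate: O5 bridges the ethyl group, through C4, and the carbonyl carbon C7, and C7 is also bonded to N6. Read along the chain, the reacting atoms run C4, O5, C7, N6. At the saddle point these four atoms form a ring. C4-N6 forms, C4-O5 breaks, N6-C7 breaks, and C7-O5 rises to a double bond. Two molecules result: N6 now bears the ethyl group through C4 along with its two amino groups, and C7 and O5 are part of carbon dioxide, where C7 bears two double-bonded oxygens.

Gas phase, electronic energies, barriers from the minimum at the reactant end of the path; the geometries come from B3LYP-D3(BJ)/def2-SVP. The barrier of this step: 58.4 kcal/mol at B3LYP/def2-SVP; 56.6 kcal/mol at B3LYP-D3(BJ)/def2-SVP; the move, -1.8 kcal/mol. The class's own record, 128 steps computed alike: a median move of -0.9 kcal/mol, eight of ten from -2.0 kcal/mol to -0.4 kcal/mol: this step lies inside that span. A median move of -0.9 kcal/mol is less than the scatter around it: the allowance counts for more than the median; the barrier at B3LYP-D3(BJ)/def2-SVP of a next step computed alike is estimated by its barrier at B3LYP/def2-SVP with the class's median added, give or take 1.1 kcal/mol: it held in eight of ten or more of these steps. If nothing is added, this step's barrier at B3LYP/def2-SVP is 1.8 kcal/mol off the one at B3LYP-D3(BJ)/def2-SVP; with the median added the sum reads 57.5 kcal/mol and misses by 0.9 kcal/mol: within the allowance. This step is one of the 128 steps counted.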